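`C/[N+:4]([CH2-:6])=[CH:1]/[C:10](C)=[O:5].CO[C:7]#[CH:8]>>CO[C:7]1=[CH:8][C@H:1]([C:10](C)=[O:5])[N:4](C)[CH2:6]1`

`C/[N+:4]([CH2-:6])=[CH:1]/[C:10](C)=O.CC[C:7]#[CH:8]>>CC[C:7]1=[CH:8][C@@H:1]([C:10](C)=O)[N:4](C)[CH2:6]1`

The two reactions drawn here belong to one class: read from left to right, each is a 1,3-dipolar cycloaddition of an azomethine ylide to an alkyne.

The one change between the two structures is the group on C7 of the alkyne, an atom that gains a bond in the reaction: the methoxy member carries a methoxy group there, joined through its oxygen, and the ethyl member carries an ethyl group, joined through carbon. The other alkyne carbon, C8, bears hydrogen in both, so each partner is a terminal alkyne. The ylide is the same molecule in both members. Its nitrogen, N4, has a positive formal charge and bears a methyl group; it is doubly bonded to C1 and singly bonded to the negatively charged methylene carbon C6. C1 carries an acetyl group, attached through C10. In both members two bonds form, C1-C8 and C6-C7, and the drawing shows no pair of bonded atoms coming apart. C8-C7, a triple bond in the alkyne, is a double bond in the product, and the double bond to nitrogen is a single bond there. Each product is a neutral five-membered ring of N4, C6, C7, C8 and C1, with the acetyl group on C1.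

Two barriers that lie 1.0 kcal/mol or less apart count as too close to call; for either member a barrier is the height above the separated molecules; both levels are asked on one set of geometries, optimised at B3LYP-D3(BJ)/def2-SVP; every barrier below is an electronic energy in the gas phase.

At M06-2X/def2-TZVP the barrier is 6.3 kcal/mol for the methoxy member and 8.0 kcal/mol for the ethyl member; the gap is 1.7 kcal/mol, and the lower barrier is the methoxy member's.

The methoxy member's barrier stands at 5.7 kcal/mol and the ethyl member's at 7.5 kcal/mol at ωB97M-V/def2-TZVP: the methoxy member has the lower one, by 1.8 kcal/mol.

From M06-2X/def2-TZVP to ωB97M-V/def2-TZVP the methoxy member's barrier moves by -0.6 kcal/mol and the ethyl member's by -0.5 kcal/mol; the ethyl member's barrier less the methoxy member's makes a gap of +1.7 kcal/mol before the change and of +1.8 kcal/mol after, a move of 0.1 kcal/mol.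

With 77 pairs of 77 reactions of this class counted, the sizes of the moves have these medians: 0.6 kcal/mol for a barrier, 0.2 kcal/mol for a gap; for eight of ten gaps the move is 0.3 kcal/mol or less; counted over the 51 pairs whose gap is called at M06-2X/def2-TZVP: the same order at ωB97M-V/def2-TZVP in 45, the other order in none, too close to call in 6; the count holds this pair too.

If a further pair of this class is in question, the gap at M06-2X/def2-TZVP carries over to ωB97M-V/def2-TZVP as it is, within 0.3 kcal/mol in eight cases of ten; a single barrier is another matter: its median move, 0.6 kcal/mol, is at least twice the gap's, 0.2 kcal/mol; how true either level is lies outside these numbers.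

Here the gap moves by 0.1 kcal/mol and so lies within the 0.3 kcal/mol that eight of ten keep; and the order stands: the lower barrier is the methoxy member's at M06-2X/def2-TZVP and at ωB97M-V/def2-TZVP.

How often such an estimate holds was counted on some computed cases of the class; for further cases it may hold less often.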